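Every bond stays put on both sides of this step. The pyridine ring and the fused bicyclic amine stay attached as drawn. Here is the molecule: `c1(N2C[C@H]3[C@H](CN([C:2](=O)[C:4]4([CH2:5][CH2:3][CH2:7][CH2:8][CH2:1]4)[CH3:6])C3)C2)ccccn1`. I follow the carbocycle around: C4-C5-C3-C7-C8-C1. That ring is the moving part. The step is a cyclohexane ring moving out of its chair. I check the ring atoms in turn. Only C4 carries anything beyond hydrogens. It holds the methyl C6 and the amide carbon C2. C2 links the ring to a nitrogen of the bicyclic amine. OrbMol v2 (a neural network potential) supplied the energies and coordinates.

The forecaster began from the bare carbocycle, whose exit from the chair passes through a half-chair-like region where several ring torsions approach eclipsing, and took that cost as the baseline. It then looked at C4, the only substituted ring atom, saw the amide group pressing on the axial hydrogens on the same face of the ring, and judged that the start already held some strain. It reasoned that the twist-boat splays the substituents at C4 and removes those contacts, which pulled the end-minus-start energy under the bare-ring value. It thought the barrier would fall by less than that, because eclipsing around C4 persists in the transition region, where gauche contacts with the substituents cost more than contacts with hydrogens. It let the fused bicyclic amine and the pyridine ring ride along as remote passengers, with little beyond small amide rotation. It therefore put both the barrier and the end a little under the bare ring's values.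

Now I open the calculation. The chair is the one in which C6 on C4 is equatorial and C2 on C4 is axial. A chair with an axial group need not be the lower of the ring's two chairs. A chair stands at the start and a twist-boat at the end. I track the ring's shape along the path. The ring's puckering amplitude goes from 0.56 Å in the chair to 0.59 Å at the top of the barrier and to 0.77 Å in the twist-boat. Now I turn to the energies. The measure is gas-phase electronic energy, from the starting form, save where noted. I read off an 8.8 kcal/mol barrier in electronic energy. The barrier comes from a single initial conformer. I set the forecast beside it. On the barrier in electronic energy the forecaster said 10.0 kcal/mol, which is 1.2 kcal/mol too high. I move on along the path. Counted from the start, the final form is 5.3 kcal/mol higher in electronic energy. On end minus start in electronic energy the forecaster said 4.5 kcal/mol, which is 0.8 kcal/mol too low. The potential approximates ωB97M-V in def2-TZVPD. I log 3.5 kcal/mol in electronic energy for the reverse step. I also write down a barrier of 9.0 kcal/mol in free energy at 298 K, low modes after Grimme. In free energy at 298 K the end lies at 5.3 kcal/mol against the start. Other ways out of this chair, and the other chair, were not computed.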